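Two bonds have to break in `COC(=O)[C:5]1=[C:9](C(C)=O)[C@H:1]2[CH:10]=[CH:6][C@@H:2]1[CH2:8][CH2:3]2>>COC(=O)[c:5]1[c:9](C(C)=O)[cH:1][cH:10][cH:6][cH:2]1.[CH2:8]=[CH2:3]`, C1-C3 and C2-C8, and no new link between unbonded atoms has to be made. The step drawn here, read from left to right, is a retro-Diels-Alder loss of an alkene from a bicyclooctadiene to an arene.

The starting material, `COC(=O)[C:5]1=[C:9](C(C)=O)[C@H:1]2[CH:10]=[CH:6][C@@H:2]1[CH2:8][CH2:3]2`, is the bicyclooctadiene, with two bridgehead carbons, C1 and C2, each carrying one hydrogen. Three bridges join those two carbons. One bridge is the saturated pair C3 and C8, two methylene carbons, with C3 bonded to C1 and C8 bonded to C2. Another is the pair C10 and C6, joined by a double bond and carrying only hydrogen, with C10 bonded to C1 and C6 bonded to C2. The remaining bridge is the pair C9 and C5, also joined by a double bond, and this is the one with the substituents. C9 bears an acetyl group and is bonded to C1. C5 bears a methyl ester and is bonded to C2. So each bond that has to break starts from a bridgehead with a carbonyl-bearing carbon beside it: C1-C3 on the acetyl side, C2-C8 on the ester side. Neither C3 nor C8 carries a substituent.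

What leaves is the saturated bridge, as ethene, `[CH2:8]=[CH2:3]`, and in that fragment C8-C3 rises to a double bond. What stays is `COC(=O)[c:5]1[cH:2][cH:6][cH:10][cH:1][c:9]1C(C)=O`, the arene, with the acetyl group and the methyl ester on neighbouring ring carbons. Its ring has six carbons. That ring runs C5, C9, C1, C10, C6, C2 and back to C5, and in the starting material the same atoms already form a ring closed through both bridgeheads. Inside it, C1-C9, C1-C10, C5-C2 and C2-C6, all drawn single in the starting material, gain double-bond character. C9-C5 and C6-C10, the two double bonds as drawn, end as ring bonds of the arene, and their bond order goes down.

The calculation traced the path from the saddle point down to both ends. The question for a chemist planning this loss of ethene is how far C1-C3 and C2-C8 have gone at the top of that path, and where this one step stands among its relatives.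

A bond's progress is the share made of its change in Wiberg bond order from end to end of the path; the energies, electronic, in the gas phase, at B3LYP-D3(BJ)/def2-SVP, count from the minimum at the reactant end of the path. 28.7 kcal/mol up to the saddle point, -3.5 kcal/mol from end to end of the path. At the saddle point C1-C3 measures 2.12 Å (bond order 0.45) and C2-C8 measures 2.08 Å (bond order 0.48). At the saddle point the two breaking bonds have come 51% of their way on the mean; its class, 43 steps computed alike, has a median of 50%, with eight of ten from 49% to 50%: this step lies at the upper edge of that span, within a point of its end. Of these steps the half with a reaction energy of -10.3 kcal/mol or under has its saddle points at a median of 49%, the other half at 50%: within a point of each other: in this class the two halves do not part; this step is of the less downhill half. Three classes, computed alike and ordered by their median reaction energies, each with that median and, behind it, the median of how far the bonds have come at its saddle points: a 1,3-dipolar cycloaddition of an azimine to an alkyne, 158 steps: -51.5 kcal/mol, 30%; this step's class, 43 steps: -10.3 kcal/mol, 50%; a [2+2] cycloreversion of a beta-lactam to an alkene and an isocyanate, 34 steps: +13.8 kcal/mol, 66%. A next step of this step's class has one point to allow for around the class's median: eight of ten or more of its steps keep within that.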